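A forecaster in this case had the structures before it, together with the bonds that change, the level and the medium, and it saw no number of the calculation. Any estimate of a barrier, of two bond lengths and of the look of the transition state would have to come from the drawing alone. The reaction as drawn is `COC(=O)[c:9]1nc[cH:7][n:2][n:1]1.c1cncc([C:4]#[CH:6])c1>>COC(=O)[c:9]1nc[cH:7][c:4](-c2cccnc2)[cH:6]1.[N:2]#[N:1]`. As drawn, from left to right, this step is a Diels-Alder reaction of a triazine or pyridazine with an alkyne in which dinitrogen leaves in the same kinetic step. From the saddle point the path followed at this level leads down to the aromatic ring and N2 and passes the bicyclic adduct's geometry without stopping at a minimum. Partner A is `COC(=O)[c:9]1nc[cH:7][n:2][n:1]1`, which bears N1, N2, C7 and C9, and partner B is `[CH:6]#[C:4]c1cccnc1`, which bears C4 and C6.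

The drawing itself settles the connectivity. In the ring of partner A, N1 and N2 are adjacent, with N1 bonded to C9 and N2 bonded to C7. C9 carries the ester group and stands between N1 and the third ring nitrogen. In partner B, C4 carries the pyridyl ring and C6 is the terminal alkyne carbon with its hydrogen. As drawn, C9-C6 and C7-C4 form, while C9-N1 and N2-C7 break. N1 and N2 leave as dinitrogen.

The forecaster reasoned, mistakenly, that the ester group would make C9 the most electrophilic site of the ring, which in a triazine of this kind is normally the CH between C7 and the third ring nitrogen. It pictured the terminal carbon C6 as carrying the larger share of the occupied orbital density. It concluded that C9-C6 would be the leading new bond at the transition state. The forecaster assumed that the loss of dinitrogen would become favourable only once the carbon framework had closed. It expected N2-C7 to be only slightly stretched at that point. The forecaster concluded that the forming bonds would still be long and the breaking bonds only slightly stretched, and that the transition state would be early. The forecaster argued that the pyridyl ring would blunt the alkyne somewhat, and that the ester group would bring the barrier down. It thought that the release of dinitrogen would also work toward a lower barrier.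

The geometry of the saddle point comes first. The optimised structure has C9-C6 measuring 2.03 Å at the transition state; the forecast of 2.12 Å for C9-C6 is 0.09 Å longer than the calculated value and counts as a hit. C9-C6 at the transition state, 2.03 Å, is shorter than C7-C4, 2.31 Å. Turning to the ring bonds, the path starts with N2-C7 measuring 1.33 Å at the reactant end of the path, and the saddle point has N2-C7 measuring 1.37 Å at the transition state. The forecast of 1.38 Å for N2-C7 is 0.01 Å longer than the calculated value and counts as a hit. C9-N1 at the transition state, 1.40 Å, and N2-C7, 1.37 Å, are about the same.

Lengths give one measure of the saddle point, and bond orders a second. By bond order is meant the Wiberg bond order in the IAO basis, by charge the IAO charge. How far have the four bonds travelled by this point? The saddle point carries a C9-C6 bond order of 0.41 at the transition state and a C7-C4 bond order of 0.27. On the ring side it carries a C9-N1 bond order of 1.19 and an N2-C7 bond order of 1.30. The four forming and breaking bonds have made 20% of their change in bond order on average. The blind forecast that the transition state would be early holds: the transition state is early. The path runs in two stages through a single transition state, with no minimum between them. Along the path N2-C7 lags behind C9-C6.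

How much charge passes between the partners? Partner A has taken up 0.08 e of charge at the transition state, and partner B has given up 0.08 e of charge at the transition state. Which pairing of frontier orbitals lies closer? The gap from the HOMO of partner A to the LUMO of partner B at B3LYP-D3(BJ)/def2-SVP, 5.2 eV, is larger than the gap from the HOMO of partner B to the LUMO of partner A at B3LYP-D3(BJ)/def2-SVP, 4.4 eV.

The energies remain. Barriers are counted from the separated molecules; unless something else is named they are given in electronic energy, in the gas phase, at B3LYP-D3(BJ)/def2-SVP. For the overall step the calculation has a reaction energy in electronic energy between the separate, relaxed molecules of the two sides at B3LYP-D3(BJ)/def2-SVP in the gas phase that comes to -104.0 kcal/mol. The medium is one variable to consider. Going from the gas phase to the SMD (solvation model based on density) continuum model of toluene at B3LYP-D3(BJ)/def2-SVP, in electronic energy, raises the barrier, counted from the separated molecules, by 3.8 kcal/mol. Going from the gas phase to the SMD (solvation model based on density) continuum model of acetonitrile at B3LYP-D3(BJ)/def2-SVP, in electronic energy, raises the barrier, counted from the separated molecules, by 5.1 kcal/mol. The method is another, and the spread over methods includes a barrier of 26.1 kcal/mol in electronic energy above the separated molecules at B3LYP/6-31G(d)//B3LYP-D3(BJ)/def2-SVP in the gas phase. Alongside it stands a barrier of 19.3 kcal/mol in electronic energy above the separated molecules at M06-2X/6-31G(d)//B3LYP-D3(BJ)/def2-SVP in the gas phase. A third figure is a barrier of 14.5 kcal/mol in electronic energy above the separated molecules at PBE0-D3(BJ)/def2-SVP//B3LYP-D3(BJ)/def2-SVP in the gas phase. What remains is the cost to the two partners of reaching the saddle-point geometry. The 25.9 kcal/mol of electronic energy to distort partner A, the 11.0 kcal/mol of electronic energy to distort partner B and the electronic interaction energy of -19.1 kcal/mol between them add up to the barrier of 17.8 kcal/mol in electronic energy above the separated molecules at B3LYP-D3(BJ)/def2-SVP in the gas phase. The blind forecast of 24.0 kcal/mol for the barrier in electronic energy above the separated molecules at B3LYP-D3(BJ)/def2-SVP in the gas phase lies 6.2 kcal/mol over the calculated value.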